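`C[BH-:8](C)[N+:3](Cc1ccccc1)=[CH2:6]`

Boron B8 carries two methyl groups and the hydrogen H8, and it is bonded directly to nitrogen N3. That nitrogen carries a benzyl group, whose phenyl ring stands one carbon away from it, and the methylene end C6, drawn with a double bond to N3. The reaction as drawn runs `C[BH-:8](C)[N+:3](Cc1ccccc1)=[CH2:6]>>C[B:8](C)[N:3](Cc1ccccc1)[CH3:6]`. The starting molecule is a single neutral species with two formal charges on neighbouring atoms: minus on B8, which has four bonds, and plus on N3. C6 bears two hydrogens and nothing else besides its link to N3, and H8 is the one hydrogen on boron. Along the chain of atoms H8, B8, N3, C6, two atoms stand between the hydrogen and the carbon that receives it. In the reaction H8 moves from boron to carbon: B8-H8 breaks, H8-C6 forms, and C6-N3 drops to a single bond. In the product C6 is a new methyl group on N3, B8 has three bonds, and the formal charges are gone.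

37 reactions that we have computed ourselves make up a card (the numbers of one class's reactions, counted together) of this reaction's class: each is, as drawn, a hydride shift from boron to carbon in the Lewis adduct of a borane and an imine; all of them start from the adduct of borane or dimethylborane and an imine of formaldehyde, and have their barrier counted from that adduct, not from the free reactants. A barrier counts from the minimum at the reactant end of the path; all energies are electronic, at ωB97M-V/def2-TZVP//B3LYP-D3(BJ)/def2-SVP in the gas phase. The card's barriers have a median of 25.5 kcal/mol; eight of ten lie between 22.3 kcal/mol and 27.5 kcal/mol. Estimating each member by the median of all the others gives a mean absolute error of 1.9 kcal/mol, and 68% of the members come out within two kcal/mol. The estimate for this reaction is 25.4 kcal/mol: the median of the members beside it. The calculation on this reaction itself puts the barrier at 27.7 kcal/mol. The range of eight in ten of the card's barriers has this one over its upper end. The estimate came out 2.3 kcal/mol too low, a miss about as large as the card's mean error of 1.9 kcal/mol. At the saddle point, for H8-C6 eight of ten of the card's reactions have 1.89 Å to 2.07 Å, the card estimates 1.96 Å, and the calculation gives 1.94 Å; for B8-H8 eight of ten of the card's reactions have 1.25 Å to 1.27 Å, the card estimates 1.26 Å, and the calculation gives 1.27 Å.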